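`C[S@:2]([CH2:6][CH:4]=[CH2:3])=[N:5]S(=O)(=O)c1cccc([N+](=O)[O-])c1`

Look at the sulfur, S2, in this reaction, and count the groups it carries: `C[S@:2]([CH2:6][CH:4]=[CH2:3])=[N:5]S(=O)(=O)c1cccc([N+](=O)[O-])c1>>C[S:2][N:5](S(=O)(=O)c1cccc([N+](=O)[O-])c1)[CH2:3][CH:4]=[CH2:6]`. As drawn, from left to right, this step is a [2,3] rearrangement of an allyl sulfilimine to an N-allyl sulfenamide.

Which groups sit at the reacting atoms on the left? S2 bears a methyl group, an allyl chain joined through its methylene carbon C6, and a double bond to N5. And what does N5 carry? It carries a sulfonyl group, whose sulfur holds a benzene ring with a nitro group meta to it. Now trace the allyl chain away from S2: C6 is bonded to C4, and C4 is double-bonded to the terminal methylene carbon C3. You can also see that S2 is drawn as a stereocentre.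

Which bonds must change? C6-S2 breaks and C3-N5 forms. C3-C4 drops to a single bond, and C4-C6 rises to a double bond. The sulfur-nitrogen bond is drawn double on the left and single on the right.

What is new in the product? N5 now has three single bonds: to S2, to the sulfonyl group and to C3. S2 now bears only the methyl group and N5, and it is no longer a stereocentre.

Counted from the reactant at its lowest located minimum: electronic energies, gas phase, geometries from B3LYP-D3(BJ)/def2-SVP throughout. 9.4 kcal/mol at B3LYP-D3(BJ)/def2-SVP, 13.4 kcal/mol at B3LYP-D3(BJ)/def2-TZVP: this step's barrier moves by +4.0 kcal/mol between the two. The 70 steps of its class computed alike show +3.6 kcal/mol in the median for that change, eight of ten between +2.7 kcal/mol and +4.5 kcal/mol: this step lies inside that span. The class's median added to the barrier at B3LYP-D3(BJ)/def2-SVP estimates the barrier at B3LYP-D3(BJ)/def2-TZVP for a next step computed alike, 0.9 kcal/mol being the allowance: the sum lay that near in eight of ten or more of the steps counted. By themselves this step's two barriers differ by 4.0 kcal/mol; with the median added the sum reads 13.0 kcal/mol and misses by 0.4 kcal/mol: within the allowance. This step is not among the 70 steps counted.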